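Which bonds are new and which are gone when the two molecules on the left of `O=C1C=C(Br)C(=O)[CH:10]=[CH:2]1.FC(F)(F)[C:8](=[O:9])[O:4][OH:5]>>O=C1C=C(Br)C(=O)[C@@H:10]2[C@H:2]1[O:5]2.FC(F)(F)[C:8]([OH:9])=[O:4]` turn into the two on the right?

In `O=C1C=C(Br)C(=O)[CH:10]=[CH:2]1`, a bromobenzoquinone, C2 and C10 are the two ends of a ring carbon-carbon double bond; each carries one hydrogen and is bonded to a ring carbonyl carbon. The bromine stands on the other ring double bond, on the carbon next to the carbonyl group that C10 is bonded to. In `FC(F)(F)[C:8](=[O:9])[O:4][OH:5]`, trifluoroperacetic acid, C8 carries the trifluoromethyl group, a double bond to O9 and a single bond to O4; O4 is bonded to O5, and O5 carries H5.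

As drawn, from left to right, this step is an epoxidation of an alkene by a peracid (the Prilezhaev reaction).

On the product side, `O=C1C=C(Br)C(=O)[C@@H:10]2[C@H:2]1[O:5]2` is the epoxide of the quinone, and `FC(F)(F)[C:8]([OH:9])=[O:4]` is trifluoroacetic acid. The epoxide has a three-membered ring fused to the six-membered ring. Its new bonds are C2-O5 and C10-O5, both to the one oxygen O5, and C2-C10 drops to a single bond. Both C2 and C10 are drawn with a defined configuration in the epoxide. O5-O4 breaks, and O5 passes from O4 to the two ring carbons. O5-H5 breaks as well, and H5 passes from O5 to O9, where H5-O9 forms. In the acid, C8-O9 drops to a single bond and O4-C8 rises to a double bond.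

All energies are electronic energies in the gas phase; each reaction energy is taken between the separate, relaxed molecules of the two sides; the two levels differ in how the energy is computed, not in the structures: the geometries are those of B3LYP-D3(BJ)/def2-SVP. At M06-2X/def2-TZVP this step's reaction energy is -50.4 kcal/mol; at ωB97M-V/def2-TZVP it is -47.1 kcal/mol; that is a shift of +3.3 kcal/mol. For this class (503 counted steps), the shift has its median at +3.1 kcal/mol; +2.5 kcal/mol to +3.8 kcal/mol holds eight of ten; among those counted, this step lies inside that span. On a further step of the class, add 3.1 kcal/mol to its reaction energy at M06-2X/def2-TZVP to estimate the one at ωB97M-V/def2-TZVP, with a margin of 0.7 kcal/mol, that span's farthest reach from its median; the margin is on the shift between the two levels alone, not on how accurate either level is. Applied to this step, the rule turns -50.4 kcal/mol into -47.3 kcal/mol (plus 3.1 kcal/mol); the value computed at ωB97M-V/def2-TZVP is -47.1 kcal/mol; the difference, 0.2 kcal/mol, is inside the margin.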